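Start at the reactant end of the path, and ask what is bonded to what. The reaction as drawn is `C[CH2:4][N+:3](C)(C)/C=[C-:1]/N>>C[CH2:4]/[C:1](N)=C\[N:3](C)C`. In the reactant, N3 carries a formal positive charge and four carbon substituents: two methyl groups, an ethyl group attached through its methylene carbon C4, and a vinylic carbon. That vinylic carbon is double-bonded to C1, which carries a formal negative charge and an amino group. N3 and C1 are therefore joined through one carbon atom. On the product side the formal charges are gone: N3 is neutral and holds two methyl groups and the vinylic carbon, while C1 holds the amino group and the ethyl group, attached through C4. Two bonds are on the list of changes. The new bond C4-C1 forms, and C4-N3 breaks.

The drawing shows connections; it holds no distance and no energy. Those have to come from the calculation, and a careful reader wants each claim tied to a number. So what has to be known? How high is the barrier? Where on the path does the transition state lie? Do the two bonds change together or one after the other?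

Two conventions come first, to fix what the numbers mean. Unless something else is named, an energy here is an electronic energy at B3LYP-D3(BJ)/def2-SVP in the gas phase, and a barrier is counted from the minimum at the reactant end of the path. Bond orders are Wiberg bond orders in the IAO basis and charges are IAO charges.

A sceptic begins with distances. How far does C4 stand from N3 and from C1 on the climb? At 3% of the stretch of the path in which the bonds change the electronic energy at B3LYP-D3(BJ)/def2-SVP in the gas phase is 16.2 kcal/mol above the minimum at the reactant end of the path, with C4-C1 at 2.53 Å (bond order 0.06), C4-N3 at 1.68 Å (0.84).

The next thing to look at is the top of the climb. Where does the transition state lie? The transition state comes at 38% of the stretch of the path in which the bonds change, and judged by how far the bond changes have come, the transition state is central. How high does it stand? The calculation finds a 33.6 kcal/mol barrier in electronic energy above the minimum at the reactant end of the path at B3LYP-D3(BJ)/def2-SVP in the gas phase. Beside that number stands a 41.6 kcal/mol barrier in electronic energy above the minimum at the reactant end of the path at ωB97M-V/def2-TZVP//B3LYP-D3(BJ)/def2-SVP in the gas phase.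

Now the question of sequence: do C4-C1 and C4-N3 change together or one after the other? C4-C1 is half changed at 47% of the stretch of the path in which the bonds change, and C4-N3 is half changed at 34% of that stretch. And how many stages does the path show? Along the path the bonds change in one stage.

One check remains: how far C4 stands from each of its two partners where the stretch of bond change runs out. At 100% of the stretch of the path in which the bonds change the electronic energy at B3LYP-D3(BJ)/def2-SVP in the gas phase is 18.7 kcal/mol below the minimum at the reactant end of the path, with C4-C1 at 1.87 Å (bond order 0.91), C4-N3 at 2.53 Å (0.02).

The point at 100% of that stretch is not the path's end: its energy stands 45.3 kcal/mol above the minimum at the product end of the path. The calculation gives a reaction energy of -64.0 kcal/mol in electronic energy between the minima at the two ends of the path at B3LYP-D3(BJ)/def2-SVP in the gas phase.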